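`C[C@@H:3]1O[CH2:1]1.O[OH:9]`

The ring of reacting atoms at the saddle point has four members, C3, H9, O9 and C1, in the reaction `C[C@@H:3]1O[CH2:1]1.O[OH:9]>>C[CH2:3]O[CH2:1][O:9]O`. In this step, as in every member of its class, a carbon-hydrogen bond forms, a carbon-oxygen bond forms, a carbon-carbon bond breaks and a hydrogen-oxygen bond breaks; the members are steps that start from two molecules, all from a public data set and recomputed here. In the steps of one class the same bonds change and the same ones share an atom; the members have at most 10 non-hydrogen atoms. One molecule, `C[C@H:3]1[CH2:1]O1`, is propylene oxide, a three-membered ring of C1, C3 and one oxygen atom. C3 bears the methyl group and one hydrogen and is a stereocentre as drawn; C1 is a methylene carbon. The other molecule, `O[OH:9]`, is hydrogen peroxide, a chain of two oxygen atoms with one hydrogen on each; O9 is one of those oxygen atoms and H9 the hydrogen on it. C3-C1 breaks, so the three-membered ring opens between its two carbons. O9-H9 breaks in the same step. C3-H9 forms at the carbon with the methyl group, and C1-O9 forms at the methylene carbon. The former ring oxygen is now the one link between the two carbons. The product, `C[CH2:3]O[CH2:1][O:9]O`, is an open-chain ether with a hydroperoxy end: C3 now bears the methyl group, two hydrogens and the ether oxygen, an ethyl group with no stereocentre, and C1 bears two hydrogens, the ether oxygen and O9, whose remaining bond runs to the second oxygen of the peroxide unit. The two barriers are taken from the separated molecules; one level serves throughout, B3LYP-D3(BJ)/def2-SVP, for geometries and harmonic frequencies too; free energies are for ideal gases at 1 atm each, 298.15 K; in this class two molecules meet at the saddle point. Zero-point energy, thermal enthalpy and entropy all change on the way up; the first two changes, and minus the temperature times the third, make the electronic barrier a free energy of activation. This step has an electronic barrier of 62.4 kcal/mol; in free energy it stands at 69.3 kcal/mol: a correction of +6.9 kcal/mol. By itself the entropy term is +10.2 kcal/mol: two molecules that moved freely are one unit at the saddle point, and that motion is now vibration. 66 steps of the class are counted: their median correction is +7.8 kcal/mol, and four of five run from +6.5 kcal/mol to +9.8 kcal/mol; this step's correction lies inside that range. An estimate for a further step of the class: its electronic barrier and 7.8 kcal/mol on top, give or take 2.0 kcal/mol; at least four counted steps in five bear that out. Applied here the rule yields 70.2 kcal/mol, the calculation 69.3 kcal/mol; that leaves 0.9 kcal/mol, which is inside the margin. With the geometries unchanged, a better level, ωB97M-V/def2-TZVP, gives this step an electronic barrier of 71.1 kcal/mol.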